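Notes for later, this step only. Start from the drawing: `C=C/[CH:1]=[C:2](C(F)(F)C(F)(F)F)\[CH:8]=[CH:7]/[CH3:5]>>C=C[CH2:1]/[C:2](C(F)(F)C(F)(F)F)=[CH:8]\[CH:7]=[CH2:5]`.

On the left, C5 is the methyl carbon at the end of the chain, bonded to C7, and H5 is one of its three hydrogens. C1 bears a vinyl group and is double-bonded to C2. C2 bears the pentafluoroethyl group and is also bonded to C8, and C8 is double-bonded to C7. Across the arrow, H5-C5 breaks and H5-C1 forms. C5-C7 rises to a double bond and C7-C8 drops to a single bond. C8-C2 rises to a double bond and C2-C1 drops to a single bond.

As drawn, from left to right, this step is a [1,5]-sigmatropic hydrogen shift.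

The saddle point and the minima on both sides were optimised at B3LYP-D3(BJ)/def2-SVP in the gas phase. Every other level here is a single point on those geometries. How high is the saddle point above the reactant? How far does that number differ from level to level? And what is the reaction energy at each level?

Unless the sentence names something else, read every energy as electronic energy at B3LYP-D3(BJ)/def2-SVP in the gas phase and every barrier as measured from the reactant at its lowest located minimum.

Shifts go down on the page ahead of the barriers themselves. Swap the basis set alone: with B3LYP-D3(BJ)/def2-SVP as the reference, B3LYP-D3(BJ)/6-31G(d)//B3LYP-D3(BJ)/def2-SVP gives a barrier, counted from the reactant at its lowest located minimum, that is 1.6 kcal/mol higher, in electronic energy in the gas phase. Change the functional and keep the original basis set: with B3LYP-D3(BJ)/def2-SVP as the reference, PBE0-D3(BJ)/def2-SVP//B3LYP-D3(BJ)/def2-SVP gives a barrier, counted from the reactant at its lowest located minimum, that is 1.9 kcal/mol lower, in electronic energy in the gas phase. Swap the basis set on this new level as well: with B3LYP-D3(BJ)/def2-SVP as the reference, PBE0-D3(BJ)/def2-TZVP//B3LYP-D3(BJ)/def2-SVP moves the barrier, counted from the reactant at its lowest located minimum, by no more than 0.8 kcal/mol, in electronic energy in the gas phase: the two values count as about the same. Now a level with a third functional: with B3LYP-D3(BJ)/def2-SVP as the reference, M06-2X/6-31G(d)//B3LYP-D3(BJ)/def2-SVP gives a barrier, counted from the reactant at its lowest located minimum, that is 3.3 kcal/mol higher, in electronic energy in the gas phase. Then a level with a fourth functional: with B3LYP-D3(BJ)/def2-SVP as the reference, ωB97M-V/def2-TZVP//B3LYP-D3(BJ)/def2-SVP gives a barrier, counted from the reactant at its lowest located minimum, that is 3.4 kcal/mol higher, in electronic energy in the gas phase.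

Now the barriers, starting at the geometry's own level and then in the same order. For H5 passing from C5 to C1, the calculation finds a 37.7 kcal/mol barrier at B3LYP-D3(BJ)/def2-SVP in the gas phase, in electronic energy, above the reactant at its lowest located minimum. The single point with the swapped basis set has a 39.3 kcal/mol barrier at B3LYP-D3(BJ)/6-31G(d)//B3LYP-D3(BJ)/def2-SVP in the gas phase, in electronic energy, above the reactant at its lowest located minimum. Next comes a 35.8 kcal/mol barrier at PBE0-D3(BJ)/def2-SVP//B3LYP-D3(BJ)/def2-SVP in the gas phase, in electronic energy, above the reactant at its lowest located minimum. Then comes a 36.9 kcal/mol barrier at PBE0-D3(BJ)/def2-TZVP//B3LYP-D3(BJ)/def2-SVP in the gas phase, in electronic energy, above the reactant at its lowest located minimum. Next stands a 41.0 kcal/mol barrier at M06-2X/6-31G(d)//B3LYP-D3(BJ)/def2-SVP in the gas phase, in electronic energy, above the reactant at its lowest located minimum. The series ends with a 41.1 kcal/mol barrier at ωB97M-V/def2-TZVP//B3LYP-D3(BJ)/def2-SVP in the gas phase, in electronic energy, above the reactant at its lowest located minimum.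

Now the two ends of the step, `C=C/C=C(\C=C/C)C(F)(F)C(F)(F)F` and `C=C/C=C(\CC=C)C(F)(F)C(F)(F)F`, in that same order of levels. The geometry's own level has a 4.4 kcal/mol reaction energy at B3LYP-D3(BJ)/def2-SVP in the gas phase, in electronic energy, between the reactant and the product, each at its lowest located minimum. The swapped basis set has a 4.9 kcal/mol reaction energy at B3LYP-D3(BJ)/6-31G(d)//B3LYP-D3(BJ)/def2-SVP in the gas phase, in electronic energy, between the reactant and the product, each at its lowest located minimum. Next comes a 4.7 kcal/mol reaction energy at PBE0-D3(BJ)/def2-SVP//B3LYP-D3(BJ)/def2-SVP in the gas phase, in electronic energy, between the reactant and the product, each at its lowest located minimum. Then comes a 4.6 kcal/mol reaction energy at PBE0-D3(BJ)/def2-TZVP//B3LYP-D3(BJ)/def2-SVP in the gas phase, in electronic energy, between the reactant and the product, each at its lowest located minimum. Next stands a 4.4 kcal/mol reaction energy at M06-2X/6-31G(d)//B3LYP-D3(BJ)/def2-SVP in the gas phase, in electronic energy, between the reactant and the product, each at its lowest located minimum. The series ends with a 3.4 kcal/mol reaction energy at ωB97M-V/def2-TZVP//B3LYP-D3(BJ)/def2-SVP in the gas phase, in electronic energy, between the reactant and the product, each at its lowest located minimum.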